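We begin with the frontier orbitals of the two molecules on the board, in `Clc1cccc(C[C:7][F:6])c1.CC[SiH3:9]>>CC[SiH2:9][C@H:7](Cc1cccc(Cl)c1)[F:6]`. Partner A is `[F:6][C:7]Cc1cccc(Cl)c1`, which bears F6 and C7, and partner B is `CC[SiH3:9]`, which bears H9 and Si9. For partner A we write down the HOMO of partner A at -6.5 eV at B3LYP-D3(BJ)/def2-SVP and the LUMO of partner A at -2.4 eV at B3LYP-D3(BJ)/def2-SVP. For partner B we write down the HOMO of partner B at -8.3 eV at B3LYP-D3(BJ)/def2-SVP and the LUMO of partner B at 1.0 eV at B3LYP-D3(BJ)/def2-SVP. How do the two pairings of an occupied orbital with an empty one compare? The gap from the HOMO of partner A to the LUMO of partner B at B3LYP-D3(BJ)/def2-SVP, 7.5 eV, is larger than the gap from the HOMO of partner B to the LUMO of partner A at B3LYP-D3(BJ)/def2-SVP, 5.9 eV.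

As drawn, from left to right, this step is an insertion of a singlet carbene into the Si-H bond of a hydrosilane.

Now let us read the drawing slowly. C7 carries F6 and a methylene group that leads to a benzene ring bearing chlorine. Si9 carries an ethyl group and three hydrogens, and H9 is one of those three. Two bonds form and one breaks: C7-Si9 forms, C7-H9 forms, and Si9-H9 breaks. This leaves us with some open questions. Does the new bond to silicon come on at the same pace as the new bond to hydrogen? How much has the old bond to silicon given way? Which partner gives electrons?

We take the geometry of the saddle point next, and there the optimised structure has 2.49 Å for C7-Si9 and 1.94 Å for C7-H9 and 1.52 Å for Si9-H9 at the transition state. To compare these with the two ends of the path, we add an Si9-H9 distance of 1.50 Å at the reactant end of the path, a C7-Si9 distance of 1.92 Å at the product end of the path and a C7-H9 distance of 1.11 Å.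

Before we ask how far each bond has come, we fix our terms: by bond order is meant the Wiberg bond order in the IAO basis, by charge the IAO charge, at B3LYP-D3(BJ)/def2-SVP. C7-Si9 stands at 25% of its change in bond order at the transition state. C7-H9 stands at 17% of its change in bond order, and Si9-H9 stands at 18% of its change in bond order. For the two bonds at H9, Si9-H9 and C7-H9 are about equally far along at the transition state. On average the three forming and breaking bonds stand at 20% of their change in bond order at the transition state, with a synchronicity of 0.88 at the transition state. Where does that put this point on the path? This is an early transition state.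

Back to the electrons, and to the question of who gives them. Partner B has given up 0.06 e of charge at the transition state, and partner A has taken up 0.06 e of charge at the transition state.

That brings us to the energy, so we state the convention for it. The setting, unless another is named: free energy (low modes after Grimme, 1 atm), ωB97X-D/def2-TZVP//B3LYP-D3(BJ)/def2-SVP, the gas phase, with a barrier measured from the complex of the two partners. How high is the climb to the saddle point? The calculation gives a barrier of 4.2 kcal/mol at ωB97X-D/def2-TZVP//B3LYP-D3(BJ)/def2-SVP in the gas phase, in free energy (low modes after Grimme, 1 atm), above the complex of the two partners. And where does the step end? For the product, `CC[SiH2][C@@H](F)Cc1cccc(Cl)c1`, we arrive at a reaction energy of -72.2 kcal/mol at ωB97X-D/def2-TZVP//B3LYP-D3(BJ)/def2-SVP in the gas phase, in free energy (low modes after Grimme, 1 atm), between the minima at the two ends of the path.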